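`N#Cc1cccc([C:2]#[N+:8][O-:7])c1.C[C:3]1=[CH:1]C1`

Five atoms make up the ring of reacting atoms at the saddle point: C1, C2, N8, O7 and C3. The whole step is `N#Cc1cccc([C:2]#[N+:8][O-:7])c1.C[C:3]1=[CH:1]C1>>C[C@@:3]12C[C@@H:1]1[C:2](c1cccc(C#N)c1)=[N:8][O:7]2`. One partner is `N#Cc1cccc([C:2]#[N+:8][O-:7])c1`, where C2 carries the aryl ring with its cyano group, N8 has the formal positive charge and O7 the negative one. The other partner is `C[C:3]1=[CH:1]C1`, a three-membered ring whose double bond joins C1, which bears a hydrogen, and C3, which bears the methyl group.

Reading the product `C[C@@:3]12C[C@@H:1]1[C:2](c1cccc(C#N)c1)=[N:8][O:7]2` against the reactants: C2-C1 forms and O7-C3 forms. C2-N8 drops to a double bond. C1-C3 drops to a single bond. The small carbon ring stays intact in the drawn product and now shares the C1-C3 edge with the new heterocycle.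

Note to self on how the structures were obtained: saddle point and minima were all optimised at B3LYP-D3(BJ)/def2-SVP in the gas phase, and the other four levels are single points on those structures. For bookkeeping, energies are given in electronic energy at B3LYP-D3(BJ)/def2-SVP in the gas phase, unless something else is named, and a barrier is counted from the separated molecules.

Questions to answer before quoting any barrier for this step. What does each of the other levels do to the number obtained at the geometry's own level? How many kcal/mol lie between the values? I take the levels with the same functional and the bigger basis set at the start, then the remaining ones by name.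

Keeping the functional of the geometry, going from B3LYP-D3(BJ)/def2-SVP to B3LYP-D3(BJ)/def2-TZVP//B3LYP-D3(BJ)/def2-SVP, in electronic energy in the gas phase, raises the barrier, counted from the separated molecules, by 2.2 kcal/mol. Next in the series, going from B3LYP-D3(BJ)/def2-SVP to PBE0-D3(BJ)/def2-TZVP//B3LYP-D3(BJ)/def2-SVP, in electronic energy in the gas phase, raises the barrier, counted from the separated molecules, by 2.4 kcal/mol. For the third, going from B3LYP-D3(BJ)/def2-SVP to M06-2X/6-311+G(d,p)//B3LYP-D3(BJ)/def2-SVP, in electronic energy in the gas phase, raises the barrier, counted from the separated molecules, by 4.8 kcal/mol. For the fourth, going from B3LYP-D3(BJ)/def2-SVP to ωB97M-V/def2-TZVP//B3LYP-D3(BJ)/def2-SVP, in electronic energy in the gas phase, raises the barrier, counted from the separated molecules, by 4.0 kcal/mol.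

Now the barriers themselves, same order. The starting value for this saddle point is a barrier of 5.2 kcal/mol in electronic energy above the separated molecules at B3LYP-D3(BJ)/def2-SVP in the gas phase. The single point with the triple-zeta basis yields a barrier of 7.4 kcal/mol in electronic energy above the separated molecules at B3LYP-D3(BJ)/def2-TZVP//B3LYP-D3(BJ)/def2-SVP in the gas phase. Then comes a barrier of 7.5 kcal/mol in electronic energy above the separated molecules at PBE0-D3(BJ)/def2-TZVP//B3LYP-D3(BJ)/def2-SVP in the gas phase. The third single point has a barrier of 9.9 kcal/mol in electronic energy above the separated molecules at M06-2X/6-311+G(d,p)//B3LYP-D3(BJ)/def2-SVP in the gas phase. The fourth has a barrier of 9.2 kcal/mol in electronic energy above the separated molecules at ωB97M-V/def2-TZVP//B3LYP-D3(BJ)/def2-SVP in the gas phase.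

Reaction energies get their own paragraph. How does the energy of the product compare with that of the two reactants at each level? The optimisation level returns a reaction energy in electronic energy between the separate, relaxed molecules of the two sides at B3LYP-D3(BJ)/def2-SVP in the gas phase that comes to -70.2 kcal/mol. With the same functional I find a reaction energy in electronic energy between the separate, relaxed molecules of the two sides at B3LYP-D3(BJ)/def2-TZVP//B3LYP-D3(BJ)/def2-SVP in the gas phase that comes to -65.8 kcal/mol. Next is a reaction energy in electronic energy between the separate, relaxed molecules of the two sides at PBE0-D3(BJ)/def2-TZVP//B3LYP-D3(BJ)/def2-SVP in the gas phase that comes to -74.4 kcal/mol. After that stands a reaction energy in electronic energy between the separate, relaxed molecules of the two sides at M06-2X/6-311+G(d,p)//B3LYP-D3(BJ)/def2-SVP in the gas phase that comes to -74.7 kcal/mol. The final entry in my notes is a reaction energy in electronic energy between the separate, relaxed molecules of the two sides at ωB97M-V/def2-TZVP//B3LYP-D3(BJ)/def2-SVP in the gas phase that comes to -77.2 kcal/mol.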